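In `[H]/N=[C:9](\C)[C@@H:7](C)[C:8](N)=[O:6]>>[H]/N=[C:9](\C)[O:6]/[C:8](N)=[CH:7]\C`, the bond to be made is C9-O6 and the bond to be broken is C7-C9. This step is classed by the bonds that change in it: a carbon-oxygen bond forms, a carbon-carbon bond breaks, a carbon-carbon single bond becomes a double bond and a carbon-oxygen double bond becomes a single bond; the other members are steps that start from one molecule, taken from two public data sets and computed anew, that share this pattern. The sorting looks at the changing bonds and at which of them share an atom, at nothing beyond in the molecule; the members hold up to 10 non-hydrogen atoms.

The reactant is an acyclic primary amide with an imine group on its carbon chain. C8 is the amide carbon: it carries the amino group, the double bond to O6 and the bond to C7. C7 stands between the amide and imine carbons, carries one hydrogen and a methyl group, and is drawn as a stereocentre. C9 is the imine carbon: it carries a methyl group and a double bond to a nitrogen that bears one hydrogen. At the saddle point, the reacting atoms C7, C8, O6 and C9 form a ring of four atoms. C7-C8 rises to a double bond and C8-O6 drops to a single bond. The product is also acyclic, and O6 now bridges C8 and C9. C9 bears O6 in place of C7, beside its methyl group and imine nitrogen. C8 bears the amino group, O6 and the double bond to C7. C7 bears its hydrogen and methyl group and is no longer a stereocentre; the double bond is drawn with that methyl group on the same side as O6.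

The two barriers are taken from the minimum at the reactant end of the path; one level serves throughout, B3LYP-D3(BJ)/def2-SVP, for geometries and harmonic frequencies too; free energies are for an ideal gas at 1 atm, 298.15 K; in this class one molecule passes through the saddle point. A Gibbs free energy of activation adds to the electronic barrier the changes in zero-point energy, thermal enthalpy and, times minus the temperature, entropy. For this step the calculation gives 81.3 kcal/mol in electronic energy and 78.6 kcal/mol in free energy: its correction is -2.7 kcal/mol. 244 steps of the class are counted: their median correction is -1.8 kcal/mol, and four of five run from -3.2 kcal/mol to -0.4 kcal/mol; this step's correction lies inside that range. An estimate for a further step of the class: its electronic barrier with 1.8 kcal/mol taken off, give or take 1.4 kcal/mol; at least four counted steps in five bear that out. The rule's answer for this step is 79.5 kcal/mol, the calculated barrier 78.6 kcal/mol; they part by 0.9 kcal/mol: inside the margin.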